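The bonds to make and break in `c1cc(F)ccc1CNC(=O)[c:10]1[n:1][cH:12][cH:13][c:9]([cH:2]1)[O:8][CH2:6][CH:4]=[CH2:7]>>O=C(NCc1ccc(cc1)F)[C:10]1[C@H:2]([C:9](=[O:8])[CH:13]=[CH:12][N:1]=1)[CH2:7][CH:4]=[CH2:6]`: C7-C2 forms and C6-O8 breaks. As drawn, the step is a Claisen rearrangement of an allyl aryl ether.

I read the reactant. It has a six-membered ring with one nitrogen. O8 sits on C9 and carries a three-carbon chain, C6, C4, C7, with the double bond between C4 and C7. C2 is the ring carbon between C9 and C10, and it bears one hydrogen. C10 carries the amide group, and the amide nitrogen bears the fluorobenzyl group. In the product C2 bears that hydrogen and the chain through C7. O8-C9 becomes double. C4-C6 rises to a double bond. C7-C4 falls to a single bond. C9-C2 and C10-C2 drop to single bonds.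

I have four questions. How long are the two reacting bonds at the transition state? How far has each changed there? What do the chain and the ring show? How high is the barrier, and where does the step end?

I take the distances. The carbon-oxygen bond that must go shows C6-O8 of length 1.43 Å at the path's start. The two reacting bonds come to 2.15 Å for C7-C2 and 2.08 Å for C6-O8 at the saddle point. The finished bond shows C7-C2 at 1.56 Å at the end of the path.

Now I need a measure of bonding: bond orders are of Wiberg's kind, computed with GFN2-xTB. The saddle point has a bond order of 0.35 for C7-C2 at the saddle point and a bond order of 0.31 for C6-O8. The chain gives a bond order of 1.49 for C4-C6 and a bond order of 1.45 for C7-C4. I turn to the oxygen on the ring, which shows a bond order of 1.44 for O8-C9. The two ring bonds at C2 give a bond order of 1.19 for C9-C2 and a bond order of 1.24 for C10-C2.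

Now the height, and I fix the terms: gas-phase electronic energy is meant, measured from the path's first minimum, save where noted. A neural network potential named OrbMol v2 supplied the structures and energies. The calculation returns a barrier that comes to 38.7 kcal/mol. I close the step with an 11.7 kcal/mol reaction energy between the minima at either end. The path was followed from one initial conformer. The potential stands in for ωB97M-V in def2-TZVPD. A fit to DFT on steps of this kind lowered the energy of the saddle point by three tenths of a kcal/mol.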